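`O=c1o[cH:8][cH:2][c:7](-c2ccccc2)[cH:6]1.OC[C:5]#[CH:9]`

The six-membered ring of the first reactant holds one oxygen atom and five carbons. C8 is bonded to that ring oxygen, and C6 stands next to the carbonyl carbon of the ring. C7, between C6 and C2, bears the phenyl group, while C2 carries one hydrogen and links C7 to C8. In the second reactant C5 bears the hydroxymethyl group and C9 is the terminal alkyne carbon with its hydrogen. The step as drawn is `O=c1o[cH:8][cH:2][c:7](-c2ccccc2)[cH:6]1.OC[C:5]#[CH:9]>>O=C1O[C@H:8]2[CH:2]=[C:7](c3ccccc3)[C@@H:6]1[CH:9]=[C:5]2CO`. As drawn, from left to right, this step is a Diels-Alder reaction of a 2-pyrone with an alkyne. Two bonds form, C6-C9 and C8-C5, which join the two alkyne carbons to the ring carbons C6 and C8. In the drawn product C7-C2 and C9-C5 are double bonds, the phenyl group stays on C7 and the hydroxymethyl group stays on C5.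

The forecaster reasoned that the ring oxygen would push density into C6 and that the carbonyl group would pull it out of C8. It expected the hydroxymethyl group on C5 to leave C9 as the better partner for C6. C6-C9 should therefore change before C8-C5 along the path, and the phenyl group on C7 should help that lead. The forecaster argued that a zwitterionic route would have no reason to open up and that both bonds should form in one motion through a single saddle. It reasoned that an unactivated alkyne and the stabilization given up by the ring should together fix the height of the barrier. The forecaster judged that the transition state would lie roughly midway and would count as central.

What follows is electronic energy at B3LYP-D3(BJ)/def2-SVP in the gas phase wherever nothing else is named, with each barrier counted from the complex of the two partners. By bond order is meant the Wiberg bond order in the IAO basis. The atoms to watch are C6, C9, C8 and C5. 26% into the stretch of the path in which the bonds change, the electronic energy at B3LYP-D3(BJ)/def2-SVP in the gas phase stands at 25.3 kcal/mol above the complex of the two partners; C6-C9 is 2.36 Å long (bond order 0.18), C8-C5 is 2.42 Å long (0.15). Where does the transition state lie? The transition state lies at 41% of the stretch of the path in which the bonds change. The blind forecast that the transition state would be central does not hold: judged by how far the bond changes have come at the transition state, 34% on average (under 40% early, over 60% late), the transition state is early; the per cent of the stretch says where it lies on the way, which is another measure.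

How high is the barrier there? At the saddle the calculation gives a barrier of 30.9 kcal/mol in electronic energy above the complex of the two partners at ωB97M-V/def2-TZVP//B3LYP-D3(BJ)/def2-SVP in the gas phase. The path's own figure is a barrier of 28.3 kcal/mol in electronic energy above the complex of the two partners at B3LYP-D3(BJ)/def2-SVP in the gas phase. The blind forecast of 27.0 kcal/mol for the barrier in electronic energy above the complex of the two partners at B3LYP-D3(BJ)/def2-SVP in the gas phase was 1.3 kcal/mol too low, which counts as a hit.

Do C6-C9 and C8-C5 change one after the other? The blind forecast that C6-C9 would change before C8-C5 along the path does not hold: along the path C6-C9 and C8-C5 change together. C6-C9 and C8-C5 are about equally far along at the transition state. C6-C9 is half changed at 51% of the stretch of the path in which the bonds change. C8-C5 is half changed at 53% of that stretch. On the shape of the path, the blind forecast that the path would run in one stage holds: the path has a single stage.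

The same four atoms, C6, C9, C8 and C5, come up again further along. 97% into the stretch of the path in which the bonds change, the electronic energy at B3LYP-D3(BJ)/def2-SVP in the gas phase stands at 16.4 kcal/mol below the complex of the two partners; C6-C9 is 1.65 Å long (bond order 0.92), C8-C5 is 1.63 Å long (0.91). At 97% of that stretch the path is not yet at its end: the energy there lies 12.0 kcal/mol above the minimum at the product end of the path. The whole step has a reaction energy of -28.4 kcal/mol in electronic energy between the minima at the two ends of the path at B3LYP-D3(BJ)/def2-SVP in the gas phase.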